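`[Ni:5]([CH2:1][CH2:3]c1cnc(C(=O)NCc2ccccc2C)cn1)(<-[P:4](c1ccccc1)(c1ccccc1)c1ccccc1)[Br:6]`

How high is the barrier when H3 passes from C3 to Ni5 in this nickel alkyl? An answer starts at the drawing, and at the metal: `[Ni:5]([CH2:1][CH2:3]c1cnc(C(=O)NCc2ccccc2C)cn1)(<-[P:4](c1ccccc1)(c1ccccc1)c1ccccc1)[Br:6]>>[NiH:5]<-1(<-[CH:3](=[CH2:1]1)c1ncc(nc1)C(NCc1c(C)cccc1)=O)(<-[P:4](c1ccccc1)(c1ccccc1)c1ccccc1)[Br:6]`. The change drawn is a beta-hydride elimination at nickel. The alkyl chain is tied to Ni5 through C1, C1 is bonded to C3, and C3 carries a pyrazine ring; that ring bears an amide whose nitrogen holds a methylbenzyl group. OrbMol v2 (a neural network potential) produced both energies and geometries. The ligands on Ni5 at the start include triphenylphosphine and bromide. By the drawing, Ni5-H3 forms while C3-H3 breaks; C3 joins Ni5 as part of the bound alkene. The drawing omits it, but at the start H3 and C3 are already held by Ni5, an agostic contact. On Ni5, C1 lies opposite P4 at the start and the former H3 opposite Br6 at the end, and no rearranged form was examined.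

The forecaster saw the structures, the type of step, the method and a remark on the start, and no number. The forecaster read the start as a neutral, square-planar nickel alkyl with the C3-H3 bond already filling the last site, opposite the bromide, and judged much of the geometric work done, with no ligand having to leave. It took the step to be chiefly a slide of H3 from C3 onto Ni5 while C1 and C3 rotated into a side-on alkene. Bromide opposite the developing hydride seemed a weak director that favoured a strong new bond to H3, and C1 opposite P4 put two strong donors across from each other, which it thought slightly destabilised the start. The electron-poor pyrazine ring, it reasoned, weakened the donation from the held hydrogen at some cost, yet stabilised the late part of the path by conjugating with the forming alkene and making it a better acceptor. With C3 secondary and benzylic-like, it also counted the C3-H3 bond as weakened. It gave the distant amide and tolyl groups little weight and the phosphine only mild steric pressure. From all this it judged the barrier small, counted from a pre-organised minimum, and expected a fairly advanced saddle point, with H3 already almost at hydride distance from Ni5.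

The calculation is best read with the geometry first, starting at the hydrogen that moves. C3-H3 is 1.22 Å in the first minimum, and in the first minimum Ni5-C3 stands at 2.08 Å. Ni5-H3 is 1.61 Å in the first minimum, 1.44 Å in the transition structure and 1.44 Å in the second minimum. The carbon frame and the ligands come after that. In the first minimum Ni5-C1 is 1.88 Å, at the saddle point 2.01 Å, and at the saddle point C1-C3 is 1.39 Å; it is 1.47 Å in the first minimum and 1.36 Å in the second minimum. Ni5-P4 is 2.25 Å in the first minimum, 2.19 Å at the saddle point and 2.14 Å in the second minimum, and Ni5-Br6 is 2.29 Å in the first minimum, 2.33 Å in the transition structure and 2.36 Å in the second minimum. The angle C1-Ni5-Br6 reads 94° in the transition state, against 97° in the first minimum and 89° in the second minimum. The saddle-point length of C3-H3 is left out, as the method fixes it less well. For Ni5-H3 in the transition structure the guess was 1.47 Å, 0.03 Å too long.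

The energies complete the answer. OrbMol v2 approximates ωB97M-V/def2-TZVPD, and a small network trained at that level on like steps corrected the electronic energies. All three points were computed with paired spins, as a singlet. Zero-point energy is missing from the electronic energies, while a hydrogen moves in this step. The measure is gas-phase electronic energy, from the starting form. The answer to the opening question is a barrier that comes to 2.1 kcal/mol. The path was traced from one starting conformer. End minus start comes to 0.9 kcal/mol, and the two count as level. In one direction, forward or back, the barrier is near the error of the method. The remaining steps of the cycle were not calculated. On the barrier the forecaster named 6.0 kcal/mol, which is 3.9 kcal/mol too high.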